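Start with the groups on the reacting atoms in `FC(F)(F)/[N:2]=[CH:1]/[CH:4]=[N+:6]=[N-:9]>>FC(F)(F)[n:2]1[n:9][n:6][cH:4][cH:1]1`. N2 carries the trifluoromethyl group and is doubly bonded to C1. C1 and C4 each carry one hydrogen and are joined by a single bond. C4 bears the diazo unit, with N6 in the middle and N9 at its end. Which two atoms have to meet? N9 is the terminal nitrogen of the diazo unit and N2 is the imine nitrogen, so N2-N9 forms and closes a ring. Count the ring atoms on the right and you get five: N2, N9, N6, C4 and C1. As drawn, from left to right, this step is a ring closure of an alpha-diazoimine to a 1,2,3-triazole.

The saddle point of this step and the minima on both sides were optimised at B3LYP-D3(BJ)/def2-SVP, and every other level you meet here is a single point on those geometries. So two questions stand open. How high is the barrier at each level? And how far does each level differ from the geometry's own? The level is B3LYP-D3(BJ)/def2-SVP in the gas phase and the energies are given in electronic energy, unless something else is named; a barrier is counted from the reactant at its lowest located minimum. For the geometry's own level, the calculation finds a 10.4 kcal/mol barrier in electronic energy above the reactant at its lowest located minimum at B3LYP-D3(BJ)/def2-SVP in the gas phase. On the same geometries, a change of basis set alone brings you to an 11.7 kcal/mol barrier in electronic energy above the reactant at its lowest located minimum at B3LYP-D3(BJ)/def2-TZVP//B3LYP-D3(BJ)/def2-SVP in the gas phase. Next in line, you have a 13.1 kcal/mol barrier in electronic energy above the reactant at its lowest located minimum at M06-2X/6-31G(d)//B3LYP-D3(BJ)/def2-SVP in the gas phase. The remaining level brings a 13.0 kcal/mol barrier in electronic energy above the reactant at its lowest located minimum at ωB97X-D/def2-TZVP//B3LYP-D3(BJ)/def2-SVP in the gas phase.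

Now turn to the two ends of the step. The geometry's own level gives a reaction energy in electronic energy between the separate, relaxed molecules of the two sides at B3LYP-D3(BJ)/def2-SVP in the gas phase that comes to -8.8 kcal/mol. With the basis set changed, you read a reaction energy in electronic energy between the separate, relaxed molecules of the two sides at B3LYP-D3(BJ)/def2-TZVP//B3LYP-D3(BJ)/def2-SVP in the gas phase that comes to -5.7 kcal/mol. Next comes a reaction energy in electronic energy between the separate, relaxed molecules of the two sides at M06-2X/6-31G(d)//B3LYP-D3(BJ)/def2-SVP in the gas phase that comes to -14.3 kcal/mol. The remaining level brings a reaction energy in electronic energy between the separate, relaxed molecules of the two sides at ωB97X-D/def2-TZVP//B3LYP-D3(BJ)/def2-SVP in the gas phase that comes to -11.6 kcal/mol.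

What separates each barrier from the one at the geometry's own level? Keep the order you have just used. Begin with the basis set: in electronic energy in the gas phase, the change from B3LYP-D3(BJ)/def2-SVP to B3LYP-D3(BJ)/def2-TZVP//B3LYP-D3(BJ)/def2-SVP raises the barrier, counted from the reactant at its lowest located minimum, by 1.3 kcal/mol. Then take the next level: in electronic energy in the gas phase, the change from B3LYP-D3(BJ)/def2-SVP to M06-2X/6-31G(d)//B3LYP-D3(BJ)/def2-SVP raises the barrier, counted from the reactant at its lowest located minimum, by 2.7 kcal/mol. And for the remaining one, in electronic energy in the gas phase, the change from B3LYP-D3(BJ)/def2-SVP to ωB97X-D/def2-TZVP//B3LYP-D3(BJ)/def2-SVP raises the barrier, counted from the reactant at its lowest located minimum, by 2.5 kcal/mol.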